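`CS(=O)(=O)[C:5]([CH:6]=[CH2:2])=[CH2:9].CCOC(=O)[C:8]#[CH:7]`

The ring of atoms in which the bonds change runs through C2, C6, C5, C9, C8 and C7, six atoms at the saddle point of `CS(=O)(=O)[C:5]([CH:6]=[CH2:2])=[CH2:9].CCOC(=O)[C:8]#[CH:7]>>CCOC(=O)[C:8]1=[CH:7][CH2:2][CH:6]=[C:5](S(C)(=O)=O)[CH2:9]1`. The step drawn here, read from left to right, is a Diels-Alder reaction with an alkyne as the dienophile. Turning an acyl group about its bond to the alkyne carbon can give more than one saddle point, and only one of them is given here, so its barrier is not shown to be the lowest; in a check of twelve reactions of ester and ketone alkynes (b3lyp-d3bj with def2-svp, three starts each, one group turned) two or three were found, the next about as high as the lowest on ten. The diene `[CH2:2]=[CH:6][C:5](=[CH2:9])S(C)(=O)=O` is a chain of four carbons, C9, C5, C6 and C2. C9 and C2 are its methylene ends, and each carries two hydrogens. C5 and C6 are its inner carbons: C6 carries one hydrogen, and C5 carries a methylsulfonyl group, whose sulfur is bonded straight to C5. That sulfur also carries two oxygens and a methyl group. Two double bonds stand in the chain, C5-C9 and C2-C6, with the single bond C6-C5 between them. The alkyne `[CH:7]#[C:8]C(=O)OCC` has its triple bond between C7 and C8. C7 is the end carbon, with one hydrogen. C8 bears the ethyl ester group, whose carbonyl carbon is bonded straight to C8. Two bonds form: C2-C7 joins the diene end remote from the sulfonyl group to the hydrogen-bearing alkyne carbon, and C9-C8 joins the methylene end on C5 to the ester-bearing alkyne carbon. C6-C5 rises to a double bond, C2-C6 drops to a single bond, and C5-C9 drops to a single bond. C7-C8 goes from a triple bond to a double bond. The product `CCOC(=O)[C:8]1=[CH:7][CH2:2][CH:6]=[C:5](S(C)(=O)=O)[CH2:9]1` has a new six-membered carbon ring, in which C2 and C9 are methylene carbons, C6 and C7 each bear one hydrogen, C5 bears the methylsulfonyl group and C8 bears the ester group. Measured from the separated molecules, the two barriers share one level, B3LYP-D3(BJ)/def2-SVP, which also gave geometries and harmonic frequencies; each gas counts as ideal, 1 atm, 298.15 K; in this class two molecules meet at the saddle point. A Gibbs free energy of activation adds to the electronic barrier the changes in zero-point energy, thermal enthalpy and, times minus the temperature, entropy. This step shows 5.7 kcal/mol as electronic barrier and 20.9 kcal/mol in free energy, hence a correction of +15.2 kcal/mol. By itself the entropy term is +14.5 kcal/mol: two molecules that moved freely are one unit at the saddle point, and that motion is now vibration. The corrections of 377 counted steps of the class have a median of +13.5 kcal/mol; four fifths lie from +11.9 kcal/mol to +15.3 kcal/mol; the step told here lies inside that range. A margin of 1.8 kcal/mol around the electronic barrier plus 13.5 kcal/mol took in at least four in five of these steps: keep it for a further step. The rule's answer for this step is 19.2 kcal/mol, the calculated barrier 20.9 kcal/mol; they part by 1.7 kcal/mol: inside the margin. B3LYP-D3(BJ)/def2-SVP puts this step's electronic barrier too low: on the same geometries ωB97M-V/def2-TZVP gives 13.0 kcal/mol.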